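At the reactant end of the path, every atom is bonded as on the left of this reaction: `COC(=O)C[N+:5](=[CH2:2])[O-:3].FC(F)(F)C(F)(F)[CH:9]=[CH2:1]>>COC(=O)C[N:5]1[CH2:2][CH2:1][C@H:9](C(F)(F)C(F)(F)F)[O:3]1`. The step drawn here, read from left to right, is a 1,3-dipolar cycloaddition of a nitrone to an alkene.

The nitrone is the first species on the left. N5 carries a positive formal charge and has a double bond to the methylene carbon C2, a single bond to O3, and a single bond to a methylene group that leads on to the methyl ester. O3 carries the negative formal charge and has no other bond. The alkene has a terminal methylene carbon, C1, double-bonded to C9; C9 holds one hydrogen and the pentafluoroethyl group.

Read across the arrow, two bonds form. C2-C1 forms between the methylene carbon of the nitrone and the methylene carbon of the alkene. O3-C9 forms between the nitrone oxygen and the alkene carbon that holds the pentafluoroethyl group. C2-N5 drops to a single bond, and C1-C9 drops to a single bond as well. The formal charges on N5 and O3 are gone on the right-hand side, where these two atoms remain joined to each other. The drawn product has a five-membered ring of one nitrogen, one oxygen and three carbons, with the ester side chain on nitrogen and the pentafluoroethyl group on the ring carbon next to oxygen. The path followed here is the exo one, with pentafluoroethyl as the reference group, and at its transition state the reacting atoms form a ring of five atoms.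

Throughout, energies are given in electronic energy at B3LYP-D3(BJ)/def2-SVP in the gas phase and a barrier is counted from the complex of the two partners, unless something else is named. The bond orders are of Wiberg's kind, in the IAO basis. Along the path the bonds change in one stage.

Where does the transition state lie? The transition state lies at 48% of the stretch of the path in which the bonds change. How far have the two forming bonds come there? At the transition state the two forming bonds stand, on average, at 36% of their change in bond order; under 40% counts as early and over 60% as late, so it is early; the per cent of the stretch measures something else, the place on the way. How high is the climb to it? In the calculation the climb comes out as a 12.2 kcal/mol barrier at B3LYP-D3(BJ)/def2-SVP in the gas phase, in electronic energy, above the complex of the two partners, set beside a 16.1 kcal/mol barrier at ωB97M-V/def2-TZVP//B3LYP-D3(BJ)/def2-SVP in the gas phase, in electronic energy, above the complex of the two partners.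

The atoms to watch are C2, C1, O3 and C9: the point at 51% of the stretch of the path in which the bonds change has an electronic energy at B3LYP-D3(BJ)/def2-SVP in the gas phase of 12.2 kcal/mol above the complex of the two partners, with 2.09 Å for C2-C1 (bond order 0.47), 2.17 Å for O3-C9 (0.34). Then C2-C1 and O3-C9 once more: the point at 97% of that stretch has an energy of -16.2 kcal/mol, with 1.57 Å for C2-C1 (bond order 0.96), 1.63 Å for O3-C9 (0.85).

The point at 97% of that stretch is not the path's end: its energy stands 10.2 kcal/mol above the minimum at the product end of the path. The calculation gives a -26.4 kcal/mol reaction energy at B3LYP-D3(BJ)/def2-SVP in the gas phase, in electronic energy, between the minima at the two ends of the path.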